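Start with what sits around the reacting atoms in `CO[C:2]([O:6][CH2:1][CH:7]=[CH2:5])=[CH2:8]`. C2 carries two oxygens: a methoxy group and O6, the oxygen that links it to the allyl part. C2 is also double-bonded to C8, an unsubstituted methylene end. On the other side of O6 come C1, C7 and C5, a plain allyl chain with nothing but hydrogens on it. The product is the ester `CO[C:2](=[O:6])[CH2:8][CH2:5][CH:7]=[CH2:1]`.

Reading the whole change from `CO[C:2]([O:6][CH2:1][CH:7]=[CH2:5])=[CH2:8]>>CO[C:2](=[O:6])[CH2:8][CH2:5][CH:7]=[CH2:1]`, C8-C5 forms and O6-C1 breaks. C2-O6 rises to a double bond, as does C1-C7. C8-C2 drops to a single bond, and C7-C5 does too. The six reacting atoms form a ring at the transition state. That ring can take two shapes, chair or boat, and this is the whole fork: same bonds, same starting structure, same product.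

What would one expect from the structures alone? The forecaster reasoned that the chair would keep the two three-atom fragments staggered, with good overlap at the bonding ends. It thought that the boat would eclipse the two fragments, and that the lone pairs on O6 would repel the double bond at C7. The forecaster argued that both effects would put the boat above the chair. It reasoned that the methoxy group on C2 would push electron density into the array, and that the eclipsing should then count for somewhat less. The forecaster thought that the unsubstituted carbons would add no further term. The forecaster expected that the chair path would have the smaller barrier by a moderate margin.

Before any energy, the convention: energies are given in electronic energy at ωB97M-V/def2-TZVP//B3LYP-D3(BJ)/def2-SVP in the gas phase, unless something else is named, and a barrier is counted from the reactant at its lowest located minimum. On the ranking, the blind forecast that the chair path would have the lower barrier holds: the barrier in electronic energy above the reactant at its lowest located minimum at ωB97M-V/def2-TZVP//B3LYP-D3(BJ)/def2-SVP in the gas phase on the chair path, 24.5 kcal/mol, is lower than that on the boat path, 27.3 kcal/mol. As to the size of the difference, the blind forecast of 4.0 kcal/mol for the gap by which the chair path would lie below the other, both barriers taken in electronic energy above the reactant at its lowest located minimum at ωB97M-V/def2-TZVP//B3LYP-D3(BJ)/def2-SVP in the gas phase, came out 1.2 kcal/mol too large, which counts as a hit.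

Now each path to its saddle point. The optimised chair structure has C8-C5 at 2.45 Å and O6-C1 at 1.84 Å at the chair transition state. The boat structure has C8-C5 at 2.54 Å and O6-C1 at 1.87 Å at the boat transition state. For the words on how far a bond has come, the bond orders are of Wiberg's kind, in the IAO basis and the charges are IAO charges, at B3LYP-D3(BJ)/def2-SVP. In the chair, at the chair transition state, C8-C5 is less advanced than O6-C1. In the boat, at the boat transition state, C8-C5 is less advanced than O6-C1. Along the reaction coordinate, the transition state is early in both paths.

From the common zero, the calculation finds that the barrier in electronic energy above the reactant at its lowest located minimum at ωB97M-V/def2-TZVP//B3LYP-D3(BJ)/def2-SVP in the gas phase of the chair path lies 2.8 kcal/mol below that of the boat path. By these barriers, the chair path is favoured over the boat path, of the paths computed. Both paths end at one ester, and the reaction energy in electronic energy between the separate, relaxed molecules of the two sides at ωB97M-V/def2-TZVP//B3LYP-D3(BJ)/def2-SVP in the gas phase on the boat path, -36.7 kcal/mol, and that on the chair path, -36.7 kcal/mol, are about the same.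

What sets the two saddle points apart? A good deal is shared: the two paths are about the same in the O6-C1 distance, the charge on C8, the charge on O6, the charge on C1 and the charge on C5, all at the transition state. The difference lies in the new carbon-carbon contact, where C8-C5 at the chair transition state, 2.45 Å, is shorter than that bond at the boat transition state, 2.54 Å. Does that distance go along with the barrier?

In this pair the lower barrier in electronic energy above the reactant at its lowest located minimum at ωB97M-V/def2-TZVP//B3LYP-D3(BJ)/def2-SVP in the gas phase goes with the shorter C8-C5 distance at the transition state.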